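`O=[C:5]([CH:7]=[N+:6]=[N-:9])[CH2:8]COc1ccccc1`

One bond has to be made and two have to be broken: C8-C7 forms, C8-C5 breaks, and C7-N6 breaks. In the same step, C5-C7 rises to a double bond and N6-N9 rises to a triple bond. The whole change, with its labelled atoms, reads `O=[C:5]([CH:7]=[N+:6]=[N-:9])[CH2:8]COc1ccccc1>>[N:9]#[N:6].O=[C:5]=[CH:7][CH2:8]COc1ccccc1`.

The reactant, `[N-:9]=[N+:6]=[CH:7][C:5](=O)[CH2:8]COc1ccccc1`, is a single open-chain molecule with one benzene ring at the end of its chain. At its centre stands the carbonyl carbon C5, which bears the ketone oxygen and two carbon neighbours. One neighbour is C7, a carbon with one hydrogen that carries the diazo group: C7 is bonded to N6, which has the formal positive charge, and N6 is bonded to the terminal N9, which has the formal negative charge. The other neighbour is C8, a methylene carbon. C8 is bonded to a second methylene carbon, which carries no label, and that carbon is bonded to the oxygen of a phenoxy group. The second methylene carbon, the ether oxygen and the phenyl ring stand outside the list of changing bonds.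

One molecule gives two. N6 and N9 leave as dinitrogen, `N#N`, a neutral molecule, and the two formal charges of the diazo group are gone. The organic product is the ketene `O=[C:5]=[CH:7][CH2:8]COc1ccccc1`. In it, C5 keeps its oxygen and is bonded to C7 as its one carbon neighbour. C7 keeps its hydrogen and now carries C8 as its substituent, where the reactant had C8 on C5. The whole phenoxyethyl chain therefore ends up on C7. In the ketene the path from C7 to the ether oxygen runs through C8 and the unlabelled methylene carbon, and the phenyl ring stands on that oxygen as in the reactant.

This reaction's class has a card, which rests on 56 reactions of our own computing; each is, as drawn, a Wolff rearrangement, and has a path that joins its two ends; all of them start from a diazoketone in which a primary carbon shifts (Wolff). The level is ωB97M-V/def2-TZVP//B3LYP-D3(BJ)/def2-SVP in the gas phase, the energies are electronic, and a barrier counts from the minimum at the reactant end of the path. Eight of ten barriers of the card lie between 33.0 kcal/mol and 36.1 kcal/mol; the median is 34.0 kcal/mol. The card's test on itself: each member is left out in turn and given the median of the others; the mean absolute error is 1.0 kcal/mol, and 88% of the estimates lie within two kcal/mol. For this reaction the estimate, the median of the other members, is 34.0 kcal/mol. The calculation gives a barrier of 33.8 kcal/mol. Against the card's middle eight tenths this barrier lies inside the span. The estimate missed by 0.2 kcal/mol, too high; that is smaller than the card's mean error of 1.0 kcal/mol. At the saddle point, for C8-C7 eight of ten of the card's reactions have 2.20 Å to 2.24 Å, the card estimates 2.22 Å, and the calculation gives 2.22 Å; for C8-C5 eight of ten of the card's reactions have 1.59 Å to 1.64 Å, the card estimates 1.60 Å, and the calculation gives 1.59 Å; for C7-N6 eight of ten of the card's reactions have 2.11 Å to 2.23 Å, the card estimates 2.19 Å, and the calculation gives 2.20 Å. As judged by how far its bonds have changed, the saddle point is central.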